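`c1ccc([C:8]#[N+:7][CH2-:3])cc1.FC(F)(F)OC[C:6]#[CH:1]`

Bonds to make here are C8-C1 and C3-C6, and the set of bonds to break is empty, going by the drawing: `c1ccc([C:8]#[N+:7][CH2-:3])cc1.FC(F)(F)OC[C:6]#[CH:1]>>FC(F)(F)OC[C:6]1=[CH:1][C:8](c2ccccc2)=[N:7][CH2:3]1`. The step drawn here, read from left to right, is a 1,3-dipolar cycloaddition of a nitrile ylide to an alkyne. The ylide is a three-atom chain with a phenyl ring at one end. C8 carries that phenyl ring and a triple bond to N7. N7 carries the formal plus charge and a single bond to C3. C3 is a methylene end with two hydrogens and the formal minus charge. The alkyne is terminal. C1 is its end carbon, with one hydrogen. C6 is its inner carbon, and it carries a methylene group whose oxygen bears a trifluoromethyl group. The pairing as drawn puts C8 on the hydrogen-bearing C1 and C3 on the substituted C6. The product is a neutral five-membered ring with one nitrogen and four carbons, and C8-C1 and C3-C6 are its new bonds. C1-C6, a triple bond in the alkyne, is drawn double in the ring, and C8 and N7 are now joined by a double bond. C3 is a ring methylene between N7 and C6, C8 bears the phenyl ring beside C1, and C6 bears its side chain beside C3. Both barriers are electronic energies in the gas phase, counted from the separated molecules, on geometries from B3LYP-D3(BJ)/def2-SVP. 2.2 kcal/mol at B3LYP-D3(BJ)/def2-SVP, 5.4 kcal/mol at ωB97M-V/def2-TZVP: this step's barrier moves by +3.2 kcal/mol between the two. Over 143 steps of the class, computed alike, that change has a median of +2.8 kcal/mol; its middle eight tenths run from +2.2 kcal/mol to +3.5 kcal/mol: this step lies inside that span. Take the barrier at B3LYP-D3(BJ)/def2-SVP of a next step computed alike and add the median of its class; the barrier at ωB97M-V/def2-TZVP should lie within 0.7 kcal/mol of that: it held in eight of ten or more of these steps. Taken as it is, this step's barrier at B3LYP-D3(BJ)/def2-SVP misses the one at ωB97M-V/def2-TZVP by 3.2 kcal/mol; with the median added it reads 5.0 kcal/mol and misses by 0.4 kcal/mol: within the allowance. The 143 steps counted include this step.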